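`[F:3][C:4][F:9].COc1ccccc1C(C)(C)[C:5]#[CH:6]>>COc1ccccc1C(C)(C)[C:5]1=[CH:6][C:4]1([F:3])[F:9]`

`[F:3][C:4][F:9].CC(C)(c1cccc([N+](=O)[O-])c1)[C:5]#[CH:6]>>CC(C)(c1cccc([N+](=O)[O-])c1)[C:5]1=[CH:6][C:4]1([F:3])[F:9]`

The pair shown is made of two reactions of a single class: from left to right as drawn, an addition of a singlet carbene to an alkyne (a cyclopropene forms) each time.

Same in both the 2-methoxyphenyl member and the 3-nitrophenyl member: the left-hand side is a pair of separate molecules, the carbene with F3 and F9 on C4, and a terminal alkyne with its triple bond between C5 and C6. C6 carries hydrogen; C5 carries a quaternary carbon, which bears two methyl groups and an aryl ring. The right-hand side is one molecule in each member, and it holds a three-membered ring. Two bonds form: C4-C6 and C4-C5. C5-C6 is triple on the left-hand side and double on the right-hand side, and it stays in place as a connection, so no pair of atoms loses its bond outright. C4 is now a ring carbon carrying F3 and F9.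

The one change between the members is the aryl ring. In the 2-methoxyphenyl member, a methoxy group stands ortho to the ring carbon attached to the quaternary carbon. In the 3-nitrophenyl member, a nitro group stands meta to that ring carbon. The quaternary carbon is the neighbour of C5 on both sides of each reaction, and the aryl ring hangs from it, so the ring is one atom removed from C5. Counting from C5, the methoxy oxygen lies four bonds away and the nitro nitrogen five.

Structures are not part of the comparison: reactants and products are the gas-phase ones in both media; a reaction energy is, for both members, the difference between the separate, relaxed molecules of the two sides, left-hand side subtracted from right-hand side; neither the kind of energy nor the level changes: each number is an electronic reaction energy at B3LYP-D3(BJ)/def2-SVP; reaction energies are ranked with their signs, the more negative being the lower, and not ranked at 1.0 kcal/mol or less apart.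

The reaction energies in the gas phase are -60.1 kcal/mol (the 2-methoxyphenyl member) and -58.6 kcal/mol (the 3-nitrophenyl member); the 2-methoxyphenyl member's reaction energy is the lower of the two, by 1.5 kcal/mol.

For the reaction energy in a conductor-like polarizable continuum model of toluene the calculation returns -59.9 kcal/mol for the 2-methoxyphenyl member and -58.3 kcal/mol for the 3-nitrophenyl member: a difference of 1.6 kcal/mol, and the 2-methoxyphenyl member lies lower.

The difference, the 3-nitrophenyl member's reaction energy less the 2-methoxyphenyl member's, is what a formal exchange would cost or give: the 3-nitrophenyl member's reaction forwards together with the 2-methoxyphenyl member's backwards.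

From the gas phase to the conductor-like model of toluene, +0.2 kcal/mol is the shift of the 2-methoxyphenyl member's reaction energy and +0.3 kcal/mol that of the 3-nitrophenyl member's; that takes the difference from +1.5 kcal/mol to +1.6 kcal/mol: a change of 0.1 kcal/mol.

For 177 pairs from 135 reactions of the class, one reaction energy shifts by 0.3 kcal/mol and a pair's difference by 0.2 kcal/mol (median sizes); in eight pairs out of ten the difference changes by 0.4 kcal/mol at most; 79 pairs can be ranked in the gas phase, and in the conductor-like model of toluene the ranking is unchanged in 72, reversed in none and lost, as too close, in 7; this pair is part of that count.

In the case of one more pair from this class, carry the difference in the gas phase over unchanged; eight times out of ten the difference in the conductor-like model of toluene lies within 0.4 kcal/mol of that; of the 79 ranked pairs the ranking survives in 72; single reaction energies are shifted more, but less than twice as much: 0.3 kcal/mol against 0.2 kcal/mol in the median; agreement between the two settings is counted; the accuracy of the continuum model is a separate matter.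

Carried over unchanged, this pair's difference would be off by 0.1 kcal/mol, within the 0.4 kcal/mol allowed; and the 2-methoxyphenyl member keeps the lower reaction energy from the gas phase to the conductor-like model of toluene.

How often such an estimate holds was counted on some computed cases of the class; for further cases it may hold less often.

The gas-phase reaction energies are better taken from ωB97M-V/def2-TZVP, which on the same geometries gives -52.7 kcal/mol for the 2-methoxyphenyl member and -51.0 kcal/mol for the 3-nitrophenyl member.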